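In `CC[N+:2](=[CH2:7])[O-:6].C/[N:5]=[CH:9]/CC(F)(F)F>>CC[N:2]1[CH2:7][N:5](C)[C@@H:9](CC(F)(F)F)[O:6]1`, C7-N5 and O6-C9 are the bonds to be made, while C7-N2 and N5-C9 each drops to a single bond.

As drawn, from left to right, this step is a 1,3-dipolar cycloaddition of a nitrone to an imine.

What is the first molecule? The nitrone `CC[N+:2](=[CH2:7])[O-:6]` has N2 at its centre, with the formal positive charge. N2 carries an ethyl group, a double bond to the methylene carbon C7 and a single bond to O6, which bears the formal negative charge.

What is the second molecule? The imine `C/[N:5]=[CH:9]/CC(F)(F)F` has a methyl group on N5. Its carbon C9 carries one hydrogen and a methylene group that ends in a trifluoromethyl group.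

Which atoms meet? The methylene end C7 of the nitrone meets the imine nitrogen N5, and the oxygen O6 meets the imine carbon C9.

What comes out? The product `CC[N:2]1[CH2:7][N:5](C)[C@@H:9](CC(F)(F)F)[O:6]1` is a neutral five-membered ring with N2, C7, N5, C9 and O6 as its members. C9 is drawn as a stereocentre, bonded to O6, N5, one hydrogen and the fluorinated side chain.

No structure was relaxed in a solvent model: each such model acts on the gas-phase geometries as they are; as its zero a barrier has the separated molecules; barriers are told in electronic energy, at B3LYP-D3(BJ)/def2-SVP.

In the gas phase this step's barrier is 4.6 kcal/mol; in a conductor-like polarizable continuum model of toluene it is 6.1 kcal/mol: the change of medium shifts the barrier by +1.5 kcal/mol.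

With 63 steps of this class counted, the shifts centre on a median of +1.9 kcal/mol, with eight of ten inside +1.2 kcal/mol to +2.5 kcal/mol; this step, itself counted, lies within that span.

When a further step of the class is taken up, to get the barrier in the conductor-like model of toluene, add 1.9 kcal/mol to the one in the gas phase; the margin on that is 0.7 kcal/mol (so far does the span reach from its median); such a margin leaves the continuum model's own error aside.

Taking this step as the case, 4.6 kcal/mol plus 1.9 kcal/mol is 6.5 kcal/mol, while the conductor-like model of toluene gives 6.1 kcal/mol, a distance of 0.4 kcal/mol, inside the margin; without the 1.9 kcal/mol of the rule the gap is 1.5 kcal/mol.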